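`C/[CH:1]=[CH:2]/[CH:5]=[CH2:9].CO/[CH:3]=[CH:7]/[N+](=O)[O-]`

Six atoms carry every change here, and I start with them: C9, C5, C2, C1, C7, C3. At the saddle point these reacting atoms form a ring of six, and its shape is endo.

I read the partners off. The diene is `C/[CH:1]=[CH:2]/[CH:5]=[CH2:9]`. C1 bears the methyl group, C9 is the free methylene end. The other partner is `CO/[CH:3]=[CH:7]/[N+](=O)[O-]`. C3 bears the methoxy group, C7 bears the nitro group.

Now the bonds. C9-C3 forms. C1-C7 forms. That joins both ends of the diene to both carbons of the alkene. C9-C5 drops to a single bond. C2-C1 drops to a single bond. C3-C7 drops to a single bond. C5-C2 rises to a double bond. The product is `CO[C@@H]1CC=C[C@@H](C)[C@H]1[N+](=O)[O-]`, a cyclohexene with the methoxy, nitro and methyl groups on three neighbouring ring carbons.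

That much the drawings tell me. They give me no energy. How high is the saddle point above the two molecules? And how much does that height depend on the level I ask?

I fix the convention before any number: unless something else is named, an energy here is an electronic energy at B3LYP-D3(BJ)/def2-SVP in the gas phase, and a barrier is counted from the separated molecules. The geometries were optimised there, saddle point and minima alike. Every other level is a single point on those structures.

I begin with the geometry's own level. The climb comes out as a 14.5 kcal/mol barrier in electronic energy above the separated molecules at B3LYP-D3(BJ)/def2-SVP in the gas phase. The other side of the step is a reaction energy of -40.1 kcal/mol in electronic energy between the separate, relaxed molecules of the two sides at B3LYP-D3(BJ)/def2-SVP in the gas phase.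

Next I keep the name closest to that one. The single points yield a 25.1 kcal/mol barrier in electronic energy above the separated molecules at B3LYP/6-31G(d)//B3LYP-D3(BJ)/def2-SVP in the gas phase. Against the starting level, going from B3LYP-D3(BJ)/def2-SVP to B3LYP/6-31G(d)//B3LYP-D3(BJ)/def2-SVP, in electronic energy in the gas phase, raises the barrier, counted from the separated molecules, by 10.6 kcal/mol. For the whole step I find a reaction energy of -30.2 kcal/mol in electronic energy between the separate, relaxed molecules of the two sides at B3LYP/6-31G(d)//B3LYP-D3(BJ)/def2-SVP in the gas phase.

Then I keep the basis set of the geometry and change the rest of the name. Here I get a 12.5 kcal/mol barrier in electronic energy above the separated molecules at PBE0-D3(BJ)/def2-SVP//B3LYP-D3(BJ)/def2-SVP in the gas phase. As for the shift, going from B3LYP-D3(BJ)/def2-SVP to PBE0-D3(BJ)/def2-SVP//B3LYP-D3(BJ)/def2-SVP, in electronic energy in the gas phase, lowers the barrier, counted from the separated molecules, by 2.0 kcal/mol. The step itself has a reaction energy of -49.2 kcal/mol in electronic energy between the separate, relaxed molecules of the two sides at PBE0-D3(BJ)/def2-SVP//B3LYP-D3(BJ)/def2-SVP in the gas phase.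

One level remains, and its name differs in both parts. What does it say of the same saddle point? The answer is a 17.9 kcal/mol barrier in electronic energy above the separated molecules at M06-2X/6-311+G(d,p)//B3LYP-D3(BJ)/def2-SVP in the gas phase. With it comes a reaction energy of -44.5 kcal/mol in electronic energy between the separate, relaxed molecules of the two sides at M06-2X/6-311+G(d,p)//B3LYP-D3(BJ)/def2-SVP in the gas phase. Set beside the geometry's own level, going from B3LYP-D3(BJ)/def2-SVP to M06-2X/6-311+G(d,p)//B3LYP-D3(BJ)/def2-SVP, in electronic energy in the gas phase, raises the barrier, counted from the separated molecules, by 3.5 kcal/mol.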